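`Fc1ccc([C:3]#[N+:8][CH-:10][C:4]2=[C:9]([CH3:5])CCC2)cc1`

A para-fluorophenyl ring sits on C3 and a methyl group, C5, sits on C9 in the reaction as drawn: `Fc1ccc([C:3]#[N+:8][CH-:10][C:4]2=[C:9]([CH3:5])CCC2)cc1>>Fc1ccc(/[CH:3]=[N:8]/[CH:10]=[C:4]2/CCC[C:9]2=[CH2:5])cc1`.

The step drawn here, read from left to right, is a [1,6] shift of hydrogen from a methyl group, cis to the dipole on the far carbon of the vinyl group, to the nitrile carbon of a C-vinyl nitrile ylide, giving a 2-azatriene.

What makes up the reactant? A chain of C3, N8 and C10 is attached to a carbocycle. C3 carries the fluorophenyl ring and is triply bonded to N8, which bears the formal positive charge. N8 is singly bonded to C10, a carbon with one hydrogen and the formal negative charge. C10 is attached to C4, a member of the carbocycle.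

What is that carbocycle? It is a cyclopentene, a five-membered ring. C4 and C9 are its doubly bonded pair, and three methylene groups complete it.

Which bonds to hydrogen change? H5 is one of the three hydrogens on C5. The H5-C5 bond breaks and the H5-C3 bond forms, at the two ends of the chain C5, C9, C4, C10, N8, C3.

What happens to the carbon skeleton between those ends? C9-C4 drops to a single bond, while C4-C10 and C5-C9 each rise to a double bond.

What is new in the product? C3 now bears the former H5 and has a double bond to N8, C5 is a terminal methylene group, and the formal charges are gone, which leaves a neutral molecule.

Electronic energies in the gas phase, barriers from the reactant at its lowest located minimum; both levels on geometries from B3LYP-D3(BJ)/def2-SVP.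

-2.0 kcal/mol: by so much this step's barrier moves from B3LYP/def2-SVP, 16.7 kcal/mol, to B3LYP-D3(BJ)/def2-SVP, 14.7 kcal/mol. The median move among 166 steps of its class computed alike is -1.9 kcal/mol; eight of ten are found in the span from -3.2 kcal/mol to -0.7 kcal/mol: this step lies inside that span. The barrier at B3LYP-D3(BJ)/def2-SVP of a next step computed alike is estimated by its barrier at B3LYP/def2-SVP with the class's median added, give or take 1.3 kcal/mol: in the class itself that held for eight of ten or more of the steps. Left as it stands, this step's 16.7 kcal/mol at B3LYP/def2-SVP lies 2.0 kcal/mol from its barrier at B3LYP-D3(BJ)/def2-SVP; once the median is added the distance is 0.1 kcal/mol (the sum: 14.8 kcal/mol): within the allowance. The 166 steps counted include this step.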